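`[Rh+2:3]<-1<-2<-3<-4([O:2]C(=[O:5])C(C)(C)C)(<-[n:1]5c6nccc(C)c6c(cc5-c5c6c(s[cH:6]5)cccc6)O)<-[c]5(C)[c]4(C)[c-]3(C)[c]1([c]52C)C`

The organic partner is a naphthyridine, held on Rh3 through its ring nitrogen N1, and the step reads `[Rh+2:3]<-1<-2<-3<-4([O:2]C(=[O:5])C(C)(C)C)(<-[n:1]5c6nccc(C)c6c(cc5-c5c6c(s[cH:6]5)cccc6)O)<-[c]5(C)[c]4(C)[c-]3(C)[c]1([c]52C)C>>[Rh+2:3]<-1<-2<-3<-4<-5(<-[O:2]=C(C(C)(C)C)[OH:5])([c:6]6c(-c7cc(O)c8c(ccnc8[n:1]71)C)c1ccccc1s6)<-[c]1([c]5(C)[c]2(C)[c]4([c-]13C)C)C`. On the carbon next to N1 the naphthyridine carries a benzothiophene, attached through the ring carbon beside C6. C6 lies between that carbon and the sulfur, and it bears H6. A hydroxyl group sits on the ring that holds N1, and a methyl group sits on the ring fused to it, whose own nitrogen stays off the metal.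

The step is a carbon-hydrogen cleavage at rhodium in which a bound carboxylate takes the hydrogen. An arrow marks a ligand atom that lends electrons to the metal, and arrows from neighbouring carbons stand for one side-on hold. A neural network potential named OrbMol v2 gave energies and geometries. The ligands of Rh3 at the start include pentamethylcyclopentadienyl and pivalate. N1 completes the set. The pivalate carries a tert-butyl group on its carbonyl carbon and holds Rh3 through O2, and O5 is its other oxygen, doubly bonded to that carbon.

Which atoms move? By the drawing, Rh3-C6 and H6-O5 form, and C6-H6 breaks. After the step, O2 is doubly bonded to the carbon and still sits on Rh3, while O5 is singly bonded to that carbon and carries the former H6. The pivalate has become pivalic acid, held as a ligand. Rh3 keeps N1 and gains C6, which completes a five-membered ring of Rh3, N1, the naphthyridine carbon next to N1, the benzothiophene carbon and C6.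

Does C6 touch the metal at the start? The drawing leaves it out, but at the start C6 is in contact with Rh3. Which form of the carboxylate serves as the start? The start is the form with one carboxylate arm free, and the cost of getting there from the chelate is left out. What charge does the whole carry? The system is a cation with one charge, computed without a counterion.

The shape at the three points comes next, beginning with the new bond to the metal. Rh3-C6 goes from 2.60 Å before the step to 2.26 Å in the transition state and to 2.02 Å after the step. C6-H6 passes from 1.08 Å before the step to 1.31 Å at the saddle point, and at the saddle point H6-O5 is 1.31 Å, after the step 0.98 Å. The angle C6-H6-O5 is 167° at the saddle point. The other bonds on the metal follow. Rh3-O2 moves from 2.07 Å before the step to 2.09 Å at the saddle point and to 2.18 Å after the step. Rh3-N1 passes from 2.10 Å through 2.14 Å at the saddle point to 2.12 Å. The angles at Rh3 complete the picture. The angle O2-Rh3-C6 measures 97° at the saddle. The angle N1-Rh3-C6 goes from 76° at the saddle to 77° after the step.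

OrbMol v2 aims to copy ωB97M-V/def2-TZVPD; a small network trained at this level on similar steps corrected its electronic energies. What do these energies contain? Zero-point energy is missing from the electronic energies, while a hydrogen moves in this step. Barriers start from the first minimum, in gas-phase electronic energy. The step passes over a barrier that comes to 8.1 kcal/mol. One starting conformer stands behind the barrier. The step ends 8.2 kcal/mol below its start. This is a single step of the cycle, from a complex taken as already formed.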